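What does it take to run `[H]/[N:6]=[N:9]/[N:2](O)[CH3:1]>>O/[N:2]=[N:9]/[NH:6][CH3:1]`, and how much does that figure depend on the level of theory?

Begin with the bonds that have to be made and broken. C1-N6 is the new bond, and C1-N2 is lost. In the reactant, N2 carries the methyl group and a hydroxyl group, N9 stands in the middle of the chain of three nitrogens, and N6 carries a hydrogen. So the methyl carbon C1 has to pass from one end of that chain to the other; the hydroxyl group stays on N2, and the hydrogen stays on N6. The drawn product also needs its double bond shifted along the chain: N2-N9 rises to a double bond, and N9-N6 drops to a single bond. At the saddle point, the reacting atoms C1, N2, N9 and N6 form a ring of four atoms.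

That saddle point and the minima on both sides were optimised at B3LYP-D3(BJ)/def2-SVP, in gas phase. Every other level you meet here is a single point on those geometries. Two questions are open. How high does the saddle point stand above the reactant minimum at the geometry's own level? And how far does that number differ at B3LYP/def2-SVP and at M06-2X/def2-TZVP?

Take the geometry's own level to begin with. Unless something else is named, an energy here is an electronic energy at B3LYP-D3(BJ)/def2-SVP in the gas phase, and a barrier is counted from the minimum at the reactant end of the path. For the methyl transfer, the calculation finds a barrier in electronic energy above the minimum at the reactant end of the path at B3LYP-D3(BJ)/def2-SVP in the gas phase that comes to 59.4 kcal/mol. The step as a whole comes with a reaction energy of -12.1 kcal/mol in electronic energy between the minima at the two ends of the path at B3LYP-D3(BJ)/def2-SVP in the gas phase.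

The next level in line has the same functional and basis set, minus the dispersion term. Here the methyl transfer has a barrier in electronic energy above the minimum at the reactant end of the path at B3LYP/def2-SVP//B3LYP-D3(BJ)/def2-SVP in the gas phase that comes to 59.5 kcal/mol. On those same geometries, the whole step comes with a reaction energy of -12.4 kcal/mol in electronic energy between the minima at the two ends of the path at B3LYP/def2-SVP//B3LYP-D3(BJ)/def2-SVP in the gas phase. At B3LYP-D3(BJ)/def2-SVP, in electronic energy, the D3(BJ) dispersion term moves the barrier, counted from the minimum at the reactant end of the path, by 0.2 kcal/mol, which counts as about the same.

Now change functional and basis set at once. The methyl transfer then comes with a barrier in electronic energy above the minimum at the reactant end of the path at M06-2X/def2-TZVP//B3LYP-D3(BJ)/def2-SVP in the gas phase that comes to 66.9 kcal/mol. The whole step carries a reaction energy of -11.4 kcal/mol in electronic energy between the minima at the two ends of the path at M06-2X/def2-TZVP//B3LYP-D3(BJ)/def2-SVP in the gas phase. Going from B3LYP-D3(BJ)/def2-SVP to M06-2X/def2-TZVP//B3LYP-D3(BJ)/def2-SVP, in electronic energy in the gas phase, raises the barrier, counted from the minimum at the reactant end of the path, by 7.5 kcal/mol.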